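Let us begin at the reactant end of the path, before any bond has started to change, with the step written out in full: `CC(C)/[CH:1]=[S+:6]/[O-:3].Clc1ccc([C:7]#[CH:4])cc1>>CC(C)[C@H:1]1[S:6][O:3][C:7](c2ccc(Cl)cc2)=[CH:4]1`. The step drawn here, read from left to right, is a 1,3-dipolar cycloaddition of a sulfine (a thiocarbonyl oxide) to an alkyne.

What do you have on the left of the arrow? You have two separate molecules. Take the sulfine and read along its three reacting atoms: C1, S6 and O3. A double bond joins C1 to S6, and S6 carries a formal plus charge. O3 is bonded to S6 alone and carries a formal minus charge. And what sits on C1? One hydrogen and an isopropyl group, whose branching carbon is bonded directly to C1. S6 and O3 carry no other group.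

Now turn to the partner. It is a terminal alkyne, with a triple bond between C4 and C7. C4 is the end carbon and bears one hydrogen. C7 bears a phenyl ring, and that ring carries a chlorine atom in the para position relative to C7.

Which atoms have to meet? The right-hand side tells you. C1-C4 is a new bond, between the carbon of the sulfine and the end carbon of the alkyne. O3-C7 is a new bond, between the oxygen of the sulfine and the carbon that bears the aryl ring. That makes two bonds that form, and the drawing shows none that breaks. What happens to the bonds already there? C1-S6 drops to a single bond, and C4-C7 drops to a double bond. S6-O3 is drawn as a single bond on both sides of the arrow, and the formal charges on S6 and O3 are gone from the product as drawn.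

Walk round the product and you meet C1, S6, O3, C7 and C4, and then C1 again, so a ring closes. What does each ring atom bear there? C1 has its hydrogen and its isopropyl group, and the drawing gives it a defined configuration. C4 has its hydrogen, C7 has the aryl ring, and S6 and O3 bear no group. At the saddle point, the reacting atoms form a ring of five atoms.

A bond's progress is the share made of its change in Wiberg bond order from end to end of the path; the energies, electronic, in the gas phase, at B3LYP-D3(BJ)/def2-SVP, count from the complex of the two partners. This step's barrier is 17.9 kcal/mol and its reaction energy -58.7 kcal/mol. The saddle point has C1-C4 at 2.06 Å (bond order 0.42) and O3-C7 at 2.51 Å (bond order 0.19). On the mean the two forming bonds have come 30% of their way at the saddle point; the 405 steps of its class computed alike show a median of 30%, eight of ten between 28% and 31%: this step lies at that median. Cut in two at their median reaction energy, -57.5 kcal/mol, these steps stand so: the more downhill half has its saddle points at a median of 29%, the other half at 30%: within a point of each other: in this class the two halves do not part; this step is of the more downhill half. Three classes, computed alike and ordered by their median reaction energies, each with that median and, behind it, the median of how far the bonds have come at its saddle points: this step's own class, 405 steps: -57.5 kcal/mol, 30%; 120 steps of the kind a propargyl Claisen-type [3,3]-sigmatropic rearrangement to an allene: -24.9 kcal/mol, 38%; 508 steps of the kind a [1,5]-sigmatropic hydrogen shift: -3.4 kcal/mol, 49%. A next step of this step's class has 2 points to allow for around the class's median: eight of ten or more of its steps keep within that. Oxidised sulfur needs a larger basis than def2-SVP. On the same geometries the more reliable ωB97M-V/def2-TZVP gives this step a barrier of 26.3 kcal/mol and a reaction energy of -48.9 kcal/mol. At ωB97M-V/def2-TZVP the median reaction energy for this step's class would be about -50 kcal/mol in place of -57.5 kcal/mol.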